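The groups on and next to the reacting atoms can be read from the step as drawn: `C=[C:5]1[O:8][C:6](=O)[C@@:4]1(C)C(OC)OC>>C=[C:5]=[O:8].COC(OC)[C:4](C)=[C:6]=O`. The step drawn here, read from left to right, is a [2+2] cycloreversion of a 4-alkylidene beta-lactone to two ketenes.

The reactant `C=[C:5]1[O:8][C:6](=O)[C@@:4]1(C)C(OC)OC` holds a four-membered ring of three carbons and one oxygen. Within that ring, C4 is bonded to C5 and to C6, and O8 is bonded to C5 and to C6. C4 is a quaternary carbon and the stereocentre of the molecule as drawn. Beyond its two ring bonds it carries a methyl group and a dimethoxymethyl group, whose central carbon bears one hydrogen and two methoxy groups. C5 is an alkene carbon, joined by a double bond to a methylene end outside the ring. C6 is the carbonyl carbon of the lactone, joined by a double bond to an oxygen outside the ring. O8 therefore links the alkene carbon to the carbonyl carbon.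

Two bonds of the ring break: C4-C5 and C6-O8. These two bonds share no atom, so the ring divides into two pairs of atoms, C5 with O8 and C4 with C6. C4-C6 rises to a double bond, and O8-C5 rises to a double bond. The methoxy oxygens lie outside the ring and stand outside the list of changing bonds. In `C=[C:5]=[O:8]`, C5 now bears the methylene end and O8, each by a double bond. In `COC(OC)[C:4](C)=[C:6]=O`, C4 bears its methyl and dimethoxymethyl groups and a double bond to C6, and C6 bears its carbonyl oxygen.

The geometries come from B3LYP-D3(BJ)/def2-SVP; the barriers, electronic energies in the gas phase, count from the reactant at its lowest located minimum. +1.0 kcal/mol: by so much this step's barrier moves from M06-2X/def2-TZVP, 48.9 kcal/mol, to ωB97M-V/def2-TZVP, 49.9 kcal/mol. That move has a median of +0.5 kcal/mol in its class (55 steps computed alike) and runs from +0.1 kcal/mol to +1.0 kcal/mol in eight of ten: this step lies at the upper edge of that span. Between M06-2X/def2-TZVP and ωB97M-V/def2-TZVP the class's median move is small, +0.5 kcal/mol: on a next step of this class computed alike it is the allowance that counts: 0.5 kcal/mol around the barrier at M06-2X/def2-TZVP with the median added, as in eight of ten or more of these steps. On this step itself 48.9 kcal/mol with the median added gives 49.4 kcal/mol, 0.5 kcal/mol from the 49.9 kcal/mol at ωB97M-V/def2-TZVP: within that allowance; without the median added the miss is 1.0 kcal/mol; this step is itself among the 55 steps counted.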